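`CC(C)(C)[C:8]1=[CH:2][CH2:7][CH2:3]1>>CC(C)(C)[C:8]([CH:2]=[CH2:7])=[CH2:3]`

`Cl[C:8]1=[CH:2][CH2:7][CH2:3]1>>Cl[C:8]([CH:2]=[CH2:7])=[CH2:3]`

Each of the two reactions drawn here, read from left to right, is an electrocyclic ring opening of a cyclobutene.

Same core in the tert-butyl member and the chloro member: a four-membered carbon ring running C8, C2, C7, C3 and back to C8, with the double bond between C8 and C2. C2 carries one hydrogen; C7 and C3 are both methylene carbons. One bond breaks, C7-C3, and no new bond forms. As drawn, C7-C2 rises to a double bond, C8-C3 rises to a double bond, and C2-C8 drops to a single bond. The one thing changed is the group on C8: a tert-butyl group in the tert-butyl member, a chlorine atom in the chloro member. C8 is bonded to C3, so the group sits next to an atom that loses a bond, one end of the broken C7-C3. Each product is an open-chain diene with methylene ends at C7 and C3, and the group stays on the inner carbon C8.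

The zero of both barriers is the reactant at its lowest located minimum; no structure is optimised anew for the other kind of energy: geometries and harmonic frequencies are those of B3LYP-D3(BJ)/def2-SVP; the numbers compared are barriers at B3LYP-D3(BJ)/def2-SVP in the gas phase; gaps of 1.0 kcal/mol or less are left uncalled; a zero-point-corrected energy holds the electronic energy and the zero-point energy of the harmonic vibrations.

In electronic energy one finds a barrier of 36.9 kcal/mol for the tert-butyl member and of 35.9 kcal/mol for the chloro member: the two lie 1.0 kcal/mol apart, too close to call.

In the zero-point-corrected energy the calculation gives 35.1 kcal/mol for the tert-butyl member and 34.0 kcal/mol for the chloro member; the chloro member's is the lower by 1.1 kcal/mol.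

With the change of the kind of energy the tert-butyl member's barrier moves by -1.8 kcal/mol and the chloro member's by -1.9 kcal/mol: the gap (the chloro member's barrier less the tert-butyl member's) goes from -1.0 kcal/mol to -1.1 kcal/mol and so moves by 0.1 kcal/mol.

For the 177 pairs counted in this class, which 120 reactions make up, by size, the median move is 1.8 kcal/mol for a barrier and 0.1 kcal/mol for a gap, and eight gaps of ten move by 0.3 kcal/mol or less; the order that is called in electronic energy, in 110 pairs, stands in the zero-point-corrected energy in 109, is turned round in none and is too close to call in 1; the count takes in this pair too.

Turning to a further pair of the class, what the gap is in electronic energy serves as the estimate in the zero-point-corrected energy, and eight of ten stay within 0.3 kcal/mol of that; a single barrier is another matter: its median move, 1.8 kcal/mol, is at least twice the gap's, 0.1 kcal/mol; what is counted is what the change of the kind of energy does to a pair's gap, not the error of the harmonic treatment.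

For this pair the gap's move is 0.1 kcal/mol: within the 0.3 kcal/mol that covers eight cases of ten; in electronic energy the two are too close to call; in the zero-point-corrected energy the chloro member has the lower barrier.

How often such an estimate holds was counted on some computed cases of the class; for further cases it may hold less often.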